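A: Take the bonds to make and break in `c1ccc([C:7](=[O:6])[N-:3][N+:9]#[C:2]c2ccncc2)cc1>>c1ccc(-[c:7]2[o:6][c:2](-c3ccncc3)[n:9][n:3]2)cc1`: C2-O6 forms, and no bond breaks. C7-O6 drops to a single bond and N3-C7 rises to a double bond.

B: And C2-N9?

A: It is drawn triple on the left and double on the right. The chain O6, C7, N3, N9, C2 has five atoms, so joining its ends gives a ring of five atoms. C7 carries the phenyl ring and C2 carries the pyridine ring. The left side has a formal minus on N3 and a formal plus on N9; the right side has no formal charges.

B: What do we call the step?

A: The step drawn here, read from left to right, is a ring closure of an N-acyl nitrile imine to a 1,3,4-oxadiazole.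

B: Where do the structures come from?

A: The saddle point and the minima on both sides were optimised at B3LYP-D3(BJ)/def2-SVP. Two further levels are single points on those geometries.

B: How high is the barrier to the ring, and how far does that number differ from level to level?

A: Energies are given in electronic energy at B3LYP-D3(BJ)/def2-SVP in the gas phase, unless something else is named, and a barrier is counted from the reactant at its lowest located minimum. For the geometry's own level, the calculation gives a 6.3 kcal/mol barrier in electronic energy above the reactant at its lowest located minimum at B3LYP-D3(BJ)/def2-SVP in the gas phase.

B: What about B3LYP/def2-SVP?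

A: That single point comes to a 7.5 kcal/mol barrier in electronic energy above the reactant at its lowest located minimum at B3LYP/def2-SVP//B3LYP-D3(BJ)/def2-SVP in the gas phase.

B: And PBE0-D3(BJ)/def2-TZVP?

A: There we have a 6.2 kcal/mol barrier in electronic energy above the reactant at its lowest located minimum at PBE0-D3(BJ)/def2-TZVP//B3LYP-D3(BJ)/def2-SVP in the gas phase.

B: Now the reaction energies, in the same order. What does the geometry's own level give?

A: It has a -32.9 kcal/mol reaction energy in electronic energy between the separate, relaxed molecules of the two sides at B3LYP-D3(BJ)/def2-SVP in the gas phase.

B: And the two single points?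

A: The first comes to a -31.9 kcal/mol reaction energy in electronic energy between the separate, relaxed molecules of the two sides at B3LYP/def2-SVP//B3LYP-D3(BJ)/def2-SVP in the gas phase. The second stands at a -38.1 kcal/mol reaction energy in electronic energy between the separate, relaxed molecules of the two sides at PBE0-D3(BJ)/def2-TZVP//B3LYP-D3(BJ)/def2-SVP in the gas phase.

B: What are the shifts in the barrier against the geometry's own level, starting with the same functional and basis set?

A: Going from B3LYP-D3(BJ)/def2-SVP to B3LYP/def2-SVP//B3LYP-D3(BJ)/def2-SVP, in electronic energy in the gas phase, raises the barrier, counted from the reactant at its lowest located minimum, by 1.2 kcal/mol.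

B: And for the other single point?

A: Going from B3LYP-D3(BJ)/def2-SVP to PBE0-D3(BJ)/def2-TZVP//B3LYP-D3(BJ)/def2-SVP, in electronic energy in the gas phase, moves the barrier, counted from the reactant at its lowest located minimum, by 0.1 kcal/mol, which counts as about the same.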